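Which bonds have to be made and broken in `C/[C:5](N)=[CH:9]\[CH:4]=[CH2:2]>>C[C@:5]1(N)[CH2:2][CH:4]=[CH:9]1`? Sorted by what happens to the bonds, this step stands with steps that start from one molecule, from a public data set, recomputed at one level, in which likewise a carbon-carbon bond forms, a carbon-carbon single bond becomes a double bond and two carbon-carbon double bonds become single bonds. For the class it counts which bonds change and which of them share an atom, nothing else in the molecule; no member has more than 10 non-hydrogen atoms.

What has to be made? The one bond to form joins C5 to C2, the two ends of the carbon chain. None is broken outright: in the same step C5-C9 drops to a single bond, C9-C4 rises to a double bond and C4-C2 drops to a single bond.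

What is the starting molecule? It is an open-chain diene, four carbons in a row, with C4-C2 and C5-C9 as its two double bonds and C9-C4 as the single bond between them.

What sits at the reacting atoms? C2 is a methylene end with two hydrogens. C4 and C9 carry one hydrogen each. C5 carries no hydrogen: a methyl group and an amino group stand on it. Across C5-C9 the methyl group is drawn on the same side as C4, and the amino group on the other.

What is new in the product? It is a cyclobutene, its ring of four carbons closed by the new bond C5-C2. C5 is now a stereocentre that bears the methyl group, the amino group, C2 and C9, and C2 is a ring methylene.

Measured from the minimum at the reactant end of the path, the two barriers share one level, B3LYP-D3(BJ)/def2-SVP in the gas phase, which also gave geometries and harmonic frequencies; in this class one molecule passes through the saddle point. The energy that vibrations keep at absolute zero, the zero-point energy, differs between starting point and saddle point: that difference is added to the electronic barrier. In electronic energy the barrier is 39.8 kcal/mol, with zero-point energy 38.7 kcal/mol: this step's correction comes to -1.1 kcal/mol. In the 344 steps counted for this class the median correction is -1.3 kcal/mol, four in five from -1.8 kcal/mol to -0.8 kcal/mol; this step's correction lies inside that range. For a further step of the class: its electronic barrier less 1.3 kcal/mol, margin 0.5 kcal/mol: enough in at least four of five counted steps. Here: 39.8 kcal/mol less 1.3 kcal/mol leaves 38.5 kcal/mol, against 38.7 kcal/mol computed: 0.2 kcal/mol apart, inside the margin.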